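In `CO/[CH:8]=[CH:4]/[CH:6]=[CH2:9]` a methoxy group sits on C8, one end of the four-carbon chain C8, C4, C6, C9, and the other end, C9, is a methylene end. In `O=C1C=CC(=O)[CH:5]=[C:3]1Br` a bromine sits on C3 and a hydrogen on C5, and each of these two carbons is bonded to a carbonyl carbon of the six-membered ring. The step as drawn is `CO/[CH:8]=[CH:4]/[CH:6]=[CH2:9].O=C1C=CC(=O)[CH:5]=[C:3]1Br>>CO[C@@H:8]1[CH:4]=[CH:6][CH2:9][C@@H:5]2C(=O)C=CC(=O)[C@:3]12Br`. Two bonds form, C9-C5 and C8-C3. C5-C3, C4-C8 and C9-C6 each drop to a single bond, and C6-C4 rises to a double bond, so a new six-membered carbon ring closes. The step drawn here, read from left to right, is a Diels-Alder reaction.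

From the structures one would expect the methoxy group to push electron density along the chain and make C9 the richest end. The two carbonyl groups should make the C5-C3 bond strongly electron poor, and the bromine on C3 should leave C5 as the more exposed electrophilic carbon. A large flow of electrons from the chain to the quinone should bring the barrier below that of an unactivated pairing. The forecaster reasoned that two carbon-carbon single bonds replacing two pi bonds would make the reaction strongly downhill. It reasoned that the loss of conjugation at the C5-C3 bond and in the methoxy chain would take back part of that gain, and the bromine on a quaternary carbon next to a carbonyl should cost some more. The reaction energy should therefore be somewhat less negative than for a bare diene and alkene.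

As a convention, barriers are counted from the separated molecules; unless something else is named they are given in electronic energy, in the gas phase, at ωB97M-V/def2-TZVP//B3LYP-D3(BJ)/def2-SVP. The calculation gives a barrier of 7.7 kcal/mol in electronic energy above the separated molecules at ωB97M-V/def2-TZVP//B3LYP-D3(BJ)/def2-SVP in the gas phase. The blind forecast of 12.0 kcal/mol for the barrier in electronic energy above the separated molecules at ωB97M-V/def2-TZVP//B3LYP-D3(BJ)/def2-SVP in the gas phase came out 4.3 kcal/mol too high. With zero-point energy the count arrives at a barrier of 9.2 kcal/mol in electronic energy with zero-point energy above the separated molecules at ωB97M-V/def2-TZVP//B3LYP-D3(BJ)/def2-SVP in the gas phase. In enthalpy the figure is a barrier of 8.7 kcal/mol in enthalpy above the separated molecules at ωB97M-V/def2-TZVP//B3LYP-D3(BJ)/def2-SVP in the gas phase. Free energy brings a barrier of 23.2 kcal/mol in free energy (harmonic, 1 atm) above the separated molecules at ωB97M-V/def2-TZVP//B3LYP-D3(BJ)/def2-SVP in the gas phase. The treatment of low modes after Grimme gives each vibration an entropy between that of a harmonic oscillator and that of a free rotor, closer to the rotor the softer the vibration, and it leaves zero-point energy and enthalpy harmonic. With this treatment the count comes to a barrier of 23.7 kcal/mol in free energy (low modes after Grimme, 1 atm) above the separated molecules at ωB97M-V/def2-TZVP//B3LYP-D3(BJ)/def2-SVP in the gas phase. The other standard state brings a barrier of 21.3 kcal/mol in free energy (harmonic, 1 M) above the separated molecules at ωB97M-V/def2-TZVP//B3LYP-D3(BJ)/def2-SVP in the gas phase. The same standard state with the low modes after Grimme brings a barrier of 21.8 kcal/mol in free energy (low modes after Grimme, 1 M) above the separated molecules at ωB97M-V/def2-TZVP//B3LYP-D3(BJ)/def2-SVP in the gas phase.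

The zero can also be placed at the complex of the two partners. From the complex the calculation arrives at a barrier of 11.4 kcal/mol in electronic energy above the complex of the two partners at ωB97M-V/def2-TZVP//B3LYP-D3(BJ)/def2-SVP in the gas phase. In free energy at the same zero the figure is a barrier of 14.3 kcal/mol in free energy (harmonic, 1 M) above the complex of the two partners at ωB97M-V/def2-TZVP//B3LYP-D3(BJ)/def2-SVP in the gas phase.

The step ends with a reaction energy in electronic energy between the separate, relaxed molecules of the two sides at ωB97M-V/def2-TZVP//B3LYP-D3(BJ)/def2-SVP in the gas phase that comes to -40.1 kcal/mol. The blind forecast of -33.0 kcal/mol for the reaction energy in electronic energy between the separate, relaxed molecules of the two sides at ωB97M-V/def2-TZVP//B3LYP-D3(BJ)/def2-SVP in the gas phase came out 7.1 kcal/mol too high. The path has a reaction energy in electronic energy between the minima at the two ends of the path at ωB97M-V/def2-TZVP//B3LYP-D3(BJ)/def2-SVP in the gas phase that comes to -35.5 kcal/mol. The geometry method gives a reaction energy in electronic energy between the minima at the two ends of the path at B3LYP-D3(BJ)/def2-SVP in the gas phase that comes to -27.8 kcal/mol.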